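The ring at the centre of `CCOc1cc[c:2](-[c:9]2[n:5][o:1][c:6](=O)[o:3]2)cn1` has five members: C9, N5, O1, C6 and O3. C9 carries a pyridine ring through C2, and that pyridine ring bears an ethoxy group on the carbon next to its nitrogen. N5 links C9 to O1, O3 links C9 to C6, and C6 holds a carbonyl oxygen outside the ring. The step as drawn is `CCOc1cc[c:2](-[c:9]2[n:5][o:1][c:6](=O)[o:3]2)cn1>>CCOc1cc[c:2]([N:5]=[C:9]=[O:3])cn1.O=[C:6]=[O:1]`. As drawn, from left to right, this step is a loss of carbon dioxide from a dioxazolone to an isocyanate (the Lossen type). Reading across the arrow, C2-N5 forms, while C2-C9, N5-O1 and C6-O3 break. O1 leaves with C6 in carbon dioxide, and O3 stays on C9 in the isocyanate `CCOc1ccc(N=C=O)cn1`.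

From these structures the forecaster judged N5-O1 to be the weak link of the ring. It reasoned that the stretching of that bond would dominate the first part of the path and set the barrier. C6-O3 should give way quickly once N5-O1 was largely broken, since C6 would have no reason to stay bound once it could join a linear carbon dioxide. The forecaster argued that the shift of the pyridyl group from C9 to N5 would need an electron-deficient nitrogen, and that this deficiency would appear only after the rupture of N5-O1. The forecaster inferred that C6-O3 would change before C2-C9. It concluded that the transition state should lie early. It expected two stages on the path, with the ring opening and carbon dioxide starting to leave first and the pyridyl group shifting to nitrogen second. It guessed a figure for the barrier as well.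

Now to the calculation. Throughout, energies are given in electronic energy at B3LYP-D3(BJ)/def2-SVP in the gas phase, unless something else is named, and a barrier is counted from the minimum at the reactant end of the path. The charges are IAO charges and the bond orders are of Wiberg's kind, in the IAO basis. On the climb, the bonds to look at are N5-O1 and C6-O3 in the ring and the two at C2. 25% into the stretch of the path in which the bonds change, the electronic energy at B3LYP-D3(BJ)/def2-SVP in the gas phase stands at 38.1 kcal/mol above the minimum at the reactant end of the path; C2-N5 is 2.22 Å long (bond order 0.09), C2-C9 is 1.50 Å long (0.92), N5-O1 is 1.81 Å long (0.55), C6-O3 is 1.92 Å long (0.38).

Where does the transition state lie on this stretch? The transition state comes at 34% of the stretch of the path in which the bonds change. The blind forecast that the transition state would be early does not hold: the four forming and breaking bonds have made 44% of their change in bond order at the transition state, on average: by that measure (under 40% early, over 60% late) it is central; where it lies on the way, in per cent of the stretch, is another measure. For the height of that saddle point, the calculation gives a barrier in electronic energy above the minimum at the reactant end of the path at ωB97M-V/def2-TZVP//B3LYP-D3(BJ)/def2-SVP in the gas phase that comes to 43.8 kcal/mol. Beside it stands a barrier in electronic energy above the minimum at the reactant end of the path at B3LYP-D3(BJ)/def2-SVP in the gas phase that comes to 40.9 kcal/mol. The blind forecast of 31.0 kcal/mol for the barrier in electronic energy above the minimum at the reactant end of the path at B3LYP-D3(BJ)/def2-SVP in the gas phase lies 9.9 kcal/mol under the calculated value.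

Do the bonds change together or one after the other? The blind forecast that the path would run in two stages does not hold: along the path the bonds change in one stage. Which of C6-O3 and C2-C9 moves sooner? The forecast that C6-O3 would change before C2-C9 along the path holds: along the path C6-O3 changes before C2-C9. In the calculation, C6-O3 reaches half of its change at 19% of the stretch of the path in which the bonds change, and C2-C9 reaches half of its change at 62% of that stretch. For the remaining pair, N5-O1 reaches half of its change at 27% of that stretch, and C2-N5 reaches half of its change at 58% of that stretch. The forecast that C6-O3 would give way after N5-O1 was largely broken does not hold: C6-O3 reaches half of its change before N5-O1 does.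

The bonds at C2 are the ones to read at the next point. 74% into the stretch of the path in which the bonds change, the electronic energy at B3LYP-D3(BJ)/def2-SVP in the gas phase stands at 7.5 kcal/mol above the minimum at the reactant end of the path; C2-N5 is 1.57 Å long (bond order 0.77), C2-C9 is 1.75 Å long (0.34), N5-O1 is 2.55 Å long (0.00), C6-O3 is 2.46 Å long (0.02). At 74% of that stretch the path is not yet at its end: the energy there lies 52.1 kcal/mol above the minimum at the product end of the path. The step has a reaction energy in electronic energy between the minima at the two ends of the path at B3LYP-D3(BJ)/def2-SVP in the gas phase that comes to -44.6 kcal/mol.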